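A: The forecaster saw the drawn structures, the bonds that change, the level, the medium and the question asked. It saw no number of the calculation.

B: Then start from the drawing. What is the step?

A: As drawn it is `Clc1cccc(-c2cn[c:7]([N:9]=[N+:5]=[N-:2])[n:3]c2)c1>>Clc1cccc(-c2cn[c:7]3[n:9][n:5][n:2][n:3]3c2)c1`.

A: The step drawn here, read from left to right, is an azide-tetrazole ring closure.

B: Which atoms are involved?

A: The ring carbon C7 carries the azide chain, with N9 attached to C7, N5 in the middle and N2 at the end. N3 is a ring nitrogen bonded to C7. The new bond is N3-N2, and no bond breaks as drawn. The product is a six-membered ring fused to a five-membered ring. A chlorophenyl group stands on the far side of the six-membered ring.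

B: What did the forecaster make of the barrier?

A: The forecaster reasoned that the two ring nitrogens would lessen the lone-pair availability on N3. It thought the chlorophenyl group would pull a little more density away. Both effects should make N3 a weaker donor and should raise the barrier.

B: And the position of the transition state?

A: The forecaster argued that the medium would give the polar fused tetrazole less stabilization than a solvent. It reasoned that the step would be less downhill than usual. It inferred that the transition state would not be pushed very early. The forecaster pictured the forming N3-N2 distance roughly midway between the open-chain separation and the final ring bond. The forecaster concluded that the transition state would sit in the central region of the path.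

B: Now the calculation. How many stages does the path have?

A: The path has a single stage. For the energies, energies are given in free energy (low modes after Grimme, 1 atm) at ωB97M-V/def2-TZVP//B3LYP-D3(BJ)/def2-SVP in the gas phase, unless something else is named, and a barrier is counted from the reactant at its lowest located minimum.

B: How high is the climb?

A: The calculation gives a barrier of 24.2 kcal/mol in free energy (low modes after Grimme, 1 atm) above the reactant at its lowest located minimum at ωB97M-V/def2-TZVP//B3LYP-D3(BJ)/def2-SVP in the gas phase. The blind forecast of 23.0 kcal/mol for the barrier in free energy (low modes after Grimme, 1 atm) above the reactant at its lowest located minimum at ωB97M-V/def2-TZVP//B3LYP-D3(BJ)/def2-SVP in the gas phase came out 1.2 kcal/mol too low, which counts as a hit. The step as a whole carries a 2.9 kcal/mol reaction energy in free energy (low modes after Grimme, 1 atm) between the separate, relaxed molecules of the two sides at ωB97M-V/def2-TZVP//B3LYP-D3(BJ)/def2-SVP in the gas phase.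

B: What about the distance across the closing ring?

A: The closed ring has N3-N2 at 1.35 Å at the product end of the path. The optimised saddle point has N3-N2 at 1.93 Å at the transition state. The forecast of 2.05 Å for N3-N2 came out 0.12 Å too long, which counts as a hit.

B: What happens to the electrons along the way?

A: One convention comes in here: by bond order is meant the Wiberg bond order in the IAO basis, by charge the IAO charge, at B3LYP-D3(BJ)/def2-SVP. The ring end of the new bond carries -0.33 e on N3 at the reactant end of the path and -0.19 e on N3 at the transition state. The azide end carries -0.12 e on N2 at the reactant end of the path and -0.06 e on N2 at the transition state.

B: And the bonds of the chain at the saddle point?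

A: The computed structure has N3-N2 with a bond order of 0.48, C7-N9 with a bond order of 1.22 and N5-N2 with a bond order of 2.07. N3-N2 has covered 39% of the way to its product bond order.

B: Where does that place the saddle point on the path?

A: The blind forecast that the transition state would be central does not hold: the transition state is early.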